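`[BH3-:7][NH3+:3].COC[C:5](COC)=[O:2]>>[BH2:7][NH2:3].COC[CH:5](COC)[OH:2]`

`[BH3-:7][NH3+:3].COC[C:5](c1ccncc1)=[O:2]>>[BH2:7][NH2:3].COC[C@@H:5](c1ccncc1)[OH:2]`

One class holds both reactions shown: taken from left to right as drawn, either one is a transfer of two hydrogens from an amine borane to a carbonyl group.

Single change between the two: the methoxymethyl member has a methoxymethyl group as the second substituent on C5, the 4-pyridyl member a 4-pyridyl ring, tied to C5 through the ring carbon opposite the ring nitrogen. Now the two ends, told once for both. Left-hand side: two molecules, the amine borane, drawn with formal charges on B7 and N3, with H3 on N3 and H7 on B7, plus a ketone with C5 double-bonded to O2. Right-hand side: two molecules again, a neutral boron-nitrogen molecule that lacks H3 and H7, and a secondary alcohol with the former H3 on O2 and the former H7 on C5. New on the right: H3-O2 and H7-C5. Gone from the left: H3-N3 and B7-H7. C5-O2 drops to a single bond. Where the swapped group sits: on C5 on both sides, directly on an atom whose bonds change, and next to O2 through that carbon. In the 4-pyridyl member the ring nitrogen lies further off. B7 and N3 stand in the other molecule, apart from the group on either side.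

Only the medium changes; the reaction energies stay electronic and at B3LYP-D3(BJ)/def2-SVP; in the solvent model no structure is relaxed again: reactants and products stand as optimised in the gas phase; a difference of 1.0 kcal/mol or less is too close to call; above that, the lower reaction energy is the more negative or less positive one; a reaction energy is, for both members, the difference between the separate, relaxed molecules of the two sides, left-hand side subtracted from right-hand side.

The methoxymethyl member's reaction energy in the gas phase amounts to -24.4 kcal/mol, the 4-pyridyl member's to -21.5 kcal/mol; the difference comes to 2.9 kcal/mol, and the lower value belongs to the methoxymethyl member.

In a conductor-like polarizable continuum model of toluene the methoxymethyl member shows a reaction energy of -17.6 kcal/mol, the 4-pyridyl member one of -15.6 kcal/mol: a difference of 2.0 kcal/mol, and the methoxymethyl member lies lower.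

Subtracting the methoxymethyl member's reaction energy from the 4-pyridyl member's gives the energy of a formal exchange: the 4-pyridyl member's reaction forwards, the methoxymethyl member's backwards.

The step from the gas phase to the conductor-like model of toluene changes the reaction energy of the methoxymethyl member by +6.8 kcal/mol and that of the 4-pyridyl member by +5.9 kcal/mol; the difference reads +2.9 kcal/mol in the gas phase and +2.0 kcal/mol in the conductor-like model of toluene and so changes by 0.9 kcal/mol.

The count for this class covers 271 pairs built from 249 reactions: a reaction energy shifts by 5.8 kcal/mol in the median, a difference by 0.4 kcal/mol (sizes only); eight in ten differences change by 0.7 kcal/mol at most; ranking is possible in the gas phase for 198 pairs: in the conductor-like model of toluene the ranking comes out the same in 190, opposite in none, too close to call in 8; this pair was itself counted.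

If a further pair from the class is to be judged, take the difference in the conductor-like model of toluene to be its value in the gas phase: within 0.7 kcal/mol of that value eight times out of ten; the ranking is kept in 190 of 198 ranked pairs; single reaction energies are shifted at least twice as much, 5.8 kcal/mol against 0.4 kcal/mol in the median; what is measured is the change of medium, not the error of the continuum model.

In this pair the difference changes by 0.9 kcal/mol, outside the rule's 0.7 kcal/mol; and the methoxymethyl member keeps the lower reaction energy from the gas phase to the conductor-like model of toluene.

How often such an estimate holds was counted on some computed cases of the class; for further cases it may hold less often.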